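`O=S(=O)(c1ccccc1)[N:7]=[N+:1]=[N-:2].C/[CH:4]=[CH:9]\CC#N>>C[C@H:4]1[N:7](S(=O)(=O)c2ccccc2)[N:1]=[N:2][C@H:9]1CC#N`

`O=S(=O)(c1ccccc1)[N:7]=[N+:1]=[N-:2].C/[CH:4]=[CH:9]\[N+](=O)[O-]>>C[C@@H:4]1[N:7](S(=O)(=O)c2ccccc2)[N:1]=[N:2][C@@H:9]1[N+](=O)[O-]`

The two reactions drawn here belong to one class: read from left to right, each is a 1,3-dipolar cycloaddition of an azide to an alkene.

Both the cyanomethyl member and the nitro member start from the same azide, benzenesulfonyl azide, whose chain of three nitrogen atoms runs N7, N1, N2, with N7 bonded to the sulfur of the benzenesulfonyl group and N2 at the open end. The partner in each member is an alkene with the double bond C4-C9, and in each a methyl group stands on C4. Two bonds form in both reactions, N7-C4 and N2-C9, so the two end atoms of the azide chain become attached to the two alkene carbons. No bond breaks as drawn. C4-C9 drops to a single bond, and N7-N1 drops to a single bond.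

The one group that differs stands on C9, an atom that gains a bond in the reaction, the bond to N2. In the cyanomethyl member it is a cyanomethyl group: a methylene carbon joined to C9 and carrying a cyano group. In the nitro member it is a nitro group, with its nitrogen joined directly to C9.

Each product is a triazoline, a five-membered ring of N7, N1, N2, C9 and C4 with a double bond between N1 and N2. In this ring N7 carries the benzenesulfonyl group, C4 the methyl group, and C9 the group that defines the member.

Each structure is the one optimised at B3LYP-D3(BJ)/def2-SVP, whatever the level of its energy; at 1.0 kcal/mol or less a gap counts as too close to call; a barrier means, for both members, the height above the separated molecules; the numbers compared are electronic energies in the gas phase.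

At B3LYP-D3(BJ)/def2-SVP one finds a barrier of 9.2 kcal/mol for the cyanomethyl member and of 11.7 kcal/mol for the nitro member, a gap of 2.5 kcal/mol with the cyanomethyl member as the lower.

At ωB97M-V/def2-TZVP the barrier is 17.1 kcal/mol for the cyanomethyl member and 18.5 kcal/mol for the nitro member; the cyanomethyl member's is the lower by 1.4 kcal/mol.

From B3LYP-D3(BJ)/def2-SVP to ωB97M-V/def2-TZVP the cyanomethyl member's barrier moves by +7.9 kcal/mol and the nitro member's by +6.8 kcal/mol; the gap, the nitro member's barrier less the cyanomethyl member's, goes from +2.5 kcal/mol to +1.4 kcal/mol: a move of 1.1 kcal/mol.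

Over 490 counted pairs, made of 505 reactions of this class, the median size of a barrier's move is 6.2 kcal/mol, that of a gap's move 0.4 kcal/mol; 0.8 kcal/mol or less holds for eight of ten gaps; of the 278 pairs whose gap is called at B3LYP-D3(BJ)/def2-SVP, the order is kept at ωB97M-V/def2-TZVP by 240, turned round by none and too close to call for 38; this pair is one of those counted.

Where a further pair of the class comes in, the gap at ωB97M-V/def2-TZVP is usually found within 0.8 kcal/mol of the gap at B3LYP-D3(BJ)/def2-SVP; a barrier by itself moves by 6.2 kcal/mol in the median, at least twice as far as a gap (0.4 kcal/mol); what is counted is how the change of level carries through a pair, not the error of either level.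

This pair's own move of the gap, 1.1 kcal/mol, lies beyond the 0.8 kcal/mol of eight in ten; and the order stands: the lower barrier is the cyanomethyl member's at B3LYP-D3(BJ)/def2-SVP and at ωB97M-V/def2-TZVP.

How often such an estimate holds was counted on some computed cases of the class; for further cases it may hold less often.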